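Student: If somebody sees only the drawn structures of this rearrangement, how close can they come to the barrier and to the geometry of the transition state?

Let us begin with what the forecaster had in hand. It saw the reactant `CC(C)O[C@H:9]([CH2:1][CH:8]=[CH2:4])[CH:7]=[CH2:2]` and the product `CC(C)O/[CH:9]=[CH:7]\[CH2:2][CH2:4][CH:8]=[CH2:1]`, the list of bonds that change, and the level and medium of the calculation. It saw no energy, no length and no bond order. What anyone can read off the drawing is this. C9 carries the isopropoxy group and is joined to the methylene C1 and to the vinyl carbon C7. The C1-C9 bond breaks, and the C4-C2 bond forms between the two terminal alkene carbons. C8-C1 rises to a double bond and so does C9-C7. C4-C8 drops to a single bond, as does C7-C2. The reacting atoms form a ring of six atoms at the saddle point, in a chair shape.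

From there the forecaster reasoned toward a barrier. It thought that the ether oxygen on C9 would feed electron density into the developing allylic fragment and so make the old bond cheaper to stretch. It also expected the product to profit from an oxygen lone pair conjugated with the new double bond. Both effects, in the forecaster's view, should bring the barrier below that of an unsubstituted diene of this kind. The forecaster judged the neutral alkoxy group a weak helper, so the reduction was expected to stay limited.

For the geometry, the forecaster argued that the substituent on the breaking bond should give a more dissociative saddle point. The old bond was expected to be strongly stretched, and the new bond was expected to be somewhat longer still, since the forecaster thought bond making would trail bond breaking. As for the position on the path, the forecaster reasoned that the symmetric cyclic array should keep the saddle point near the middle.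

Now to the calculation, starting with the geometry. In the reactant minimum the old bond is an ordinary single bond, with a C1-C9 distance of 1.55 Å at the reactant end of the path. The optimised saddle point has a C4-C2 distance of 2.18 Å at the transition state. For this new bond, the forecast of 2.18 Å for C4-C2 came out exactly right, which counts as a hit. The bond that is being given up shows a C1-C9 distance of 2.13 Å. The forecast of 2.08 Å for C1-C9 came out 0.05 Å too short, which counts as a hit.

How far have the two bonds come at that point? A word on terms is needed here: by bond order is meant the Wiberg bond order in the IAO basis, by charge the IAO charge, at B3LYP-D3(BJ)/def2-SVP. The computed values are a C4-C2 bond order of 0.40 at the transition state and a C1-C9 bond order of 0.43. Expressed as progress, C4-C2 has made 41% of its change in bond order, and C1-C9 has made 55% of its change in bond order. Across the pair, the two forming and breaking bonds have made 48% of their change in bond order on average. The four bonds of the two allyl parts lie between single and double, with a C8-C1 bond order of 1.42, a C9-C7 bond order of 1.35 and a C4-C8 bond order of 1.50, and the fourth shows a C7-C2 bond order of 1.50. On the question of where the saddle point lies, the blind forecast that the transition state would be central holds: the saddle point is central.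

The energies remain. The convention comes before them: unless something else is named, an energy here is an electronic energy at ωB97M-V/def2-TZVP on geometries from B3LYP-D3(BJ)/def2-SVP in the gas phase, and a barrier is counted from the minimum at the reactant end of the path. Between the two ends of the path the calculation finds a reaction energy in electronic energy between the minima at the two ends of the path at ωB97M-V/def2-TZVP//B3LYP-D3(BJ)/def2-SVP in the gas phase that comes to -3.6 kcal/mol. The height depends on the functional: the geometry's own method gives a barrier of 30.7 kcal/mol in electronic energy above the minimum at the reactant end of the path at B3LYP-D3(BJ)/def2-SVP in the gas phase. A second functional gives a barrier of 34.9 kcal/mol in electronic energy above the minimum at the reactant end of the path at M06-2X/6-31G(d)//B3LYP-D3(BJ)/def2-SVP in the gas phase. At the reference level the climb comes out as a barrier of 37.1 kcal/mol in electronic energy above the minimum at the reactant end of the path at ωB97M-V/def2-TZVP//B3LYP-D3(BJ)/def2-SVP in the gas phase. Regarding that height, the blind forecast of 31.0 kcal/mol for the barrier in electronic energy above the minimum at the reactant end of the path at ωB97M-V/def2-TZVP//B3LYP-D3(BJ)/def2-SVP in the gas phase came out 6.1 kcal/mol too low.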